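Let us put the step on the board and read it slowly: `[N-:9]=[N+:8]=[O:6].C/[CH:3]=[CH:7]\[N+](=O)[O-]>>C[C@@H:3]1[N:9]=[N:8][O:6][C@@H:7]1[N+](=O)[O-]`.

The forecaster thought of nitrous oxide as a reluctant dipole, one that should hold its terminal atoms tightly. It reasoned that bending the dipole out of its line would cost a great deal.

As drawn, from left to right, this step is a 1,3-dipolar cycloaddition of nitrous oxide to an alkene. Partner A is `[N-:9]=[N+:8]=[O:6]`, which bears O6, N8 and N9, and partner B is `C/[CH:3]=[CH:7]\[N+](=O)[O-]`, which bears C3 and C7.

Before we go on, let us read the drawing atom by atom. O6 is the terminal oxygen of partner A, N9 is its terminal nitrogen, and N8 stands between them. As drawn, N9 bears a formal negative charge and N8 a formal positive one. In partner B, C3 carries the methyl group, C7 carries the nitro group, and the two carbons share the double bond. O6-C7 and N9-C3 are the two bonds that form, so a five-membered ring closes with O6, N8, N9, C3 and C7 in it. O6-N8 drops to a single bond, and C7-C3 drops to a single bond.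

Now back to the forecaster's line of thought. The forecaster judged the terminal nitrogen to be the more nucleophilic end of the dipole, probably mistakenly, since in nitrous oxide that end is usually taken to be the oxygen. It reasoned that the largest acceptor coefficient of the alkene should lie on C3, remote from the nitro group. The forecaster expected the N9-C3 distance to come out near the bonding range at the saddle point. It expected the O6-C7 distance to be noticeably longer. The forecaster concluded that the bending of the dipole and two forming bonds still long should make the transition state central. As for the cost, the forecaster argued that the nitro group should help somewhat by lowering the acceptor orbital of the alkene. It reasoned that two molecules becoming one should add an entropic penalty to the electronic cost. The forecaster judged that both costs should go into one figure for the free energy barrier.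

Now we clear a corner of the board and turn to the computed saddle point. The optimised structure has a single imaginary frequency of 506i cm-1. The path runs in one stage. In that mode, O6-C7 makes up 39% of the stretching of the two forming bonds in the imaginary mode, and N9-C3 makes up 61% of the stretching of the two forming bonds in the imaginary mode.

Let us take the oxygen end. The saddle point shows an O6-C7 distance of 2.05 Å at the transition state. The forecast of 2.45 Å for O6-C7 turned out 0.40 Å too long. Over at the nitrogen end we find an N9-C3 distance of 1.93 Å. The forecast of 2.05 Å for N9-C3 turned out 0.12 Å too long, which counts as a hit. For scale, the closed ring has an O6-C7 distance of 1.37 Å at the product end of the path and an N9-C3 distance of 1.47 Å.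

How far have the bonds come by this point? The charges are IAO charges and the bond orders are of Wiberg's kind, in the IAO basis, at B3LYP-D3(BJ)/def2-SVP. The saddle point carries a bond order of 0.35 for O6-C7 at the transition state and a bond order of 0.48 for N9-C3. The bonds of the two partners stand at a bond order of 1.40 for O6-N8, a bond order of 1.40 for C7-C3 and a bond order of 2.07 for N9-N8. O6-C7 has made 34% of its change in bond order, and N9-C3 has made 50% of its change in bond order. At the transition state, N9-C3 is further along than O6-C7. The two forming bonds have made 42% of their change in bond order on average at the transition state. On the place of the saddle point along the path, the blind forecast that the transition state would be central holds: this is a central transition state.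

What remains is the cost of getting there. Unless something else is named, an energy here is a free energy (harmonic, 1 atm) at ωB97M-V/def2-TZVP on geometries from B3LYP-D3(BJ)/def2-SVP in the gas phase and a barrier is counted from the separated molecules. Let us split the climb by partner: the 35.9 kcal/mol of electronic energy to distort partner A, the 11.6 kcal/mol of electronic energy to distort partner B and the electronic interaction energy of -19.9 kcal/mol between them add up to the barrier of 27.6 kcal/mol in electronic energy above the separated molecules at B3LYP-D3(BJ)/def2-SVP in the gas phase. The electronic distortion energy of partner B at B3LYP-D3(BJ)/def2-SVP in the gas phase, 11.6 kcal/mol, is smaller than that of partner A, 35.9 kcal/mol. Next we look at the frontier orbitals of the two partners. The gap from the HOMO of partner A to the LUMO of partner B at B3LYP-D3(BJ)/def2-SVP, 6.9 eV, is smaller than the gap from the HOMO of partner B to the LUMO of partner A at B3LYP-D3(BJ)/def2-SVP, 7.5 eV. The step as a whole carries a 1.3 kcal/mol reaction energy between the separate, relaxed molecules of the two sides, in free energy (harmonic, 1 atm) at ωB97M-V/def2-TZVP//B3LYP-D3(BJ)/def2-SVP in the gas phase.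

One quantity is still open on the board, and we write it across the methods we have.

The barrier in free energy (harmonic, 1 atm) above the separated molecules in the gas phase, always with the saddle point and the minima on both sides as optimised at B3LYP-D3(BJ)/def2-SVP, comes to 40.0 kcal/mol at B3LYP-D3(BJ)/def2-SVP, 37.9 kcal/mol at B3LYP-D3(BJ)/6-31G(d), 47.5 kcal/mol at M06-2X/def2-TZVP, 41.9 kcal/mol at PBE0-D3(BJ)/def2-TZVP and 44.5 kcal/mol at ωB97M-V/def2-TZVP. The blind forecast of 36.0 kcal/mol for the barrier in free energy (harmonic, 1 atm) above the separated molecules at ωB97M-V/def2-TZVP//B3LYP-D3(BJ)/def2-SVP in the gas phase turned out 8.5 kcal/mol too low.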